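`CO[C:6]1=[C:2](C=O)[C@H:1]2CC[C@@H:8]1[C:9]2=[O:7]>>CO[C:6]1=[CH:8]CC[CH:1]=[C:2]1C=O.[C-:9]#[O+:7]`

`CO[C:6]1=[C:2](OC(F)(F)F)[C@H:1]2CC[C@@H:8]1[C:9]2=[O:7]>>CO[C:6]1=[CH:8]CC[CH:1]=[C:2]1OC(F)(F)F.[C-:9]#[O+:7]`

The pair shown is made of two reactions of a single class: from left to right as drawn, a cheletropic loss of carbon monoxide from a cyclic ketone to a diene each time.

Notes to self: both the formyl member and the trifluoromethoxy member start from one frame, a bridged bicyclic ketone with a methoxy group on C6. C1 and C8 are the bridgeheads. Three bridges join them: the carbonyl carbon C9 with its oxygen O7, a chain of two methylene groups, and the alkene unit C2-C6, with C2 attached to C1 and C6 attached to C8.

The left-hand side of each reaction is that single ketone. The right-hand side holds two molecules: a six-membered ring carrying two double bonds, and carbon monoxide.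

The bond changes are the same for both members. C1-C9 breaks and C8-C9 breaks, so C9 and O7 stand apart as carbon monoxide. C9-O7 is drawn double on the left and triple on the right. C1-C2 rises to a double bond, C6-C8 rises to a double bond, and C2-C6 drops to a single bond.

The one changed group sits on C2, on both sides of the arrow. The formyl group is attached there through its carbon, the trifluoromethoxy group through its oxygen. Either way it stands directly on an atom whose bonds change, and one atom away from C1, which loses its bond to C9.

Two reaction energies within 1.0 kcal/mol of each other are too close to call; otherwise the more negative one is named as the lower; the same structures, optimised at B3LYP-D3(BJ)/def2-SVP, are used for both kinds of energy, and the harmonic frequencies come from that level; both reaction energies are defined alike: the difference between the separate, relaxed molecules of the two sides, with the left-hand side subtracted; the four reaction energies are computed at B3LYP-D3(BJ)/def2-SVP for the gas phase; each free energy is that of ideal gases at 1 atm and 298.15 K; two product molecules have more free motion than the one reactant had, and only the free energy counts that gain of entropy.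

The formyl member has a reaction energy of 12.8 kcal/mol in electronic energy, the trifluoromethoxy member one of 10.0 kcal/mol: a difference of 2.8 kcal/mol, and the trifluoromethoxy member lies lower.

For the reaction energy in free energy the calculation returns -2.1 kcal/mol for the formyl member and -5.1 kcal/mol for the trifluoromethoxy member: the trifluoromethoxy member is lower in reaction energy by 3.0 kcal/mol.

The trifluoromethoxy member's reaction energy less the formyl member's equals the energy of an exchange on paper, in which the trifluoromethoxy member's reaction runs forwards and the formyl member's backwards.

From electronic energy to free energy, -14.9 kcal/mol is the shift of the formyl member's reaction energy and -15.1 kcal/mol that of the trifluoromethoxy member's: the difference goes from -2.8 kcal/mol to -3.0 kcal/mol, a change of 0.2 kcal/mol.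

Within the class (320 counted pairs from 264 reactions), the median shift of a reaction energy is 14.8 kcal/mol in size, the median change of a difference 0.3 kcal/mol; eight in ten differences change by 0.7 kcal/mol or less; ranking is possible in electronic energy for 192 pairs: in free energy the ranking comes out the same in 163, opposite in none, too close to call in 29; this pair was itself counted.

Looking ahead to the next pair of this class, carry the difference in electronic energy over unchanged; eight times out of ten the difference in free energy lies within 0.7 kcal/mol of that; the ranking is kept in 163 of 192 ranked pairs; for a single reaction energy the median shift is 14.8 kcal/mol, two times the difference's 0.3 kcal/mol or more; the 0.7 kcal/mol reflects how the differences scatter, not how accurate the harmonic treatment is.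

Carried over unchanged, this pair's difference would be off by 0.2 kcal/mol, within the 0.7 kcal/mol allowed; the ranking is the same both times: the trifluoromethoxy member lies lower in electronic energy and in free energy.

How often such an estimate holds was counted on some computed cases of the class; for further cases it may hold less often.

The electronic reaction energies are better taken from ωB97M-V/def2-TZVP, which on the same geometries gives +7.5 kcal/mol for the formyl member and +5.5 kcal/mol for the trifluoromethoxy member.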